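In the step drawn as `C[S:2]CC1CC1.C#C[CH2:5][Br:9]>>C#C[CH2:5][S@@+:2](C)CC1CC1.[Br-:9]`, the sulfur atom S2 carries a methyl group and a cyclopropylmethyl group, and the methylene carbon C5 carries Br9 and sits next to a carbon-carbon triple bond. The ring of the cyclopropylmethyl group has three carbon atoms and stays intact on the right-hand side. Across the arrow, S2-C5 forms and C5-Br9 breaks. The right-hand side holds a sulfonium sulfur with a positive formal charge and three carbon groups, beside a free bromide ion. As drawn, from left to right, this step is a bimolecular alkylation of a sulfide by an alkyl halide to a sulfonium salt.

From the structures one would expect the sulfur lone pairs to attack C5 from the side opposite Br9, with a single transition state and no intermediate. The two groups on sulfur should leave the backside approach to C5 open. The forecaster reasoned that the adjacent triple bond should stabilise the transition state much as an allylic or benzylic position would. Bromide should be a good leaving group. The surrounding medium should stabilise the charge separation along the path. The forecaster expected a barrier typical of a soft sulfur nucleophile meeting an activated primary bromide. The forecaster reasoned that forming two ions should be costly on its own, and that solvation of the small bromide and the cation should recover that cost. The new carbon-sulfur bond was thought to be strong. The forecaster concluded that the step should be downhill in electronic energy.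

To put numbers on this picture, energies are given in electronic energy at ωB97M-V/def2-TZVP//B3LYP-D3(BJ)/ma-def2-SVP (with p functions on hydrogen) in a conductor-like polarizable continuum model of acetonitrile, unless something else is named, and a barrier is counted from the separated molecules; the geometries were optimised in that medium too. In the calculation the saddle point stands at a barrier of 16.1 kcal/mol in electronic energy above the separated molecules at ωB97M-V/def2-TZVP//B3LYP-D3(BJ)/ma-def2-SVP (with p functions on hydrogen) in a conductor-like polarizable continuum model of acetonitrile. The blind forecast of 19.0 kcal/mol for the barrier in electronic energy above the separated molecules at ωB97M-V/def2-TZVP//B3LYP-D3(BJ)/ma-def2-SVP (with p functions on hydrogen) in a conductor-like polarizable continuum model of acetonitrile came out 2.9 kcal/mol too high.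

The same saddle point can be quoted in other kinds of energy. Zero-point energy comes next, with a barrier of 16.2 kcal/mol in electronic energy with zero-point energy above the separated molecules at ωB97M-V/def2-TZVP//B3LYP-D3(BJ)/ma-def2-SVP (with p functions on hydrogen) in a conductor-like polarizable continuum model of acetonitrile. Enthalpy brings a barrier of 16.5 kcal/mol in enthalpy above the separated molecules at ωB97M-V/def2-TZVP//B3LYP-D3(BJ)/ma-def2-SVP (with p functions on hydrogen) in a conductor-like polarizable continuum model of acetonitrile. The next quantity is the one that enters the rate of a step: the difference between the transition state and the starting molecules at a given temperature and standard state. Free energy brings a barrier of 27.1 kcal/mol in free energy (harmonic, 1 atm) above the separated molecules at ωB97M-V/def2-TZVP//B3LYP-D3(BJ)/ma-def2-SVP (with p functions on hydrogen) in a conductor-like polarizable continuum model of acetonitrile. Going from electronic energy to free energy (harmonic, 1 atm) at B3LYP-D3(BJ)/ma-def2-SVP (with p functions on hydrogen) in a conductor-like polarizable continuum model of acetonitrile raises the barrier, counted from the separated molecules, by 11.0 kcal/mol. The treatment of the low modes yields a barrier of 28.4 kcal/mol in free energy (low modes after Grimme, 1 atm) above the separated molecules at ωB97M-V/def2-TZVP//B3LYP-D3(BJ)/ma-def2-SVP (with p functions on hydrogen) in a conductor-like polarizable continuum model of acetonitrile. The other standard state gives a barrier of 25.2 kcal/mol in free energy (harmonic, 1 M) above the separated molecules at ωB97M-V/def2-TZVP//B3LYP-D3(BJ)/ma-def2-SVP (with p functions on hydrogen) in a conductor-like polarizable continuum model of acetonitrile. Both choices at once give a barrier of 26.5 kcal/mol in free energy (low modes after Grimme, 1 M) above the separated molecules at ωB97M-V/def2-TZVP//B3LYP-D3(BJ)/ma-def2-SVP (with p functions on hydrogen) in a conductor-like polarizable continuum model of acetonitrile.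

All of these barriers count from the separated molecules. The two partners also form a complex at the reactant end of the path, and that minimum is a starting point of its own. Counted from there, the calculation arrives at a barrier of 18.8 kcal/mol in electronic energy above the complex of the two partners at ωB97M-V/def2-TZVP//B3LYP-D3(BJ)/ma-def2-SVP (with p functions on hydrogen) in a conductor-like polarizable continuum model of acetonitrile. The same zero in free energy carries a barrier of 21.2 kcal/mol in free energy (harmonic, 1 atm) above the complex of the two partners at ωB97M-V/def2-TZVP//B3LYP-D3(BJ)/ma-def2-SVP (with p functions on hydrogen) in a conductor-like polarizable continuum model of acetonitrile. The gap between the two zeros has a number of its own. Counted from the complex of the two partners the barrier in electronic energy at B3LYP-D3(BJ)/ma-def2-SVP (with p functions on hydrogen) in a conductor-like polarizable continuum model of acetonitrile is 3.6 kcal/mol higher than counted from the separated molecules. One caution: in a basis of this size each partner borrows the other's basis functions once the two are close, which lowers the complex and the transition state by a few kcal/mol against the separated molecules (basis-set superposition).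

Now to where the step leads. The step ends with a -11.6 kcal/mol reaction energy in electronic energy between the minima at the two ends of the path at ωB97M-V/def2-TZVP//B3LYP-D3(BJ)/ma-def2-SVP (with p functions on hydrogen) in a conductor-like polarizable continuum model of acetonitrile. The step also shows a -11.7 kcal/mol reaction energy in electronic energy between the minima at the two ends of the path at B3LYP-D3(BJ)/ma-def2-SVP (with p functions on hydrogen) in a conductor-like polarizable continuum model of acetonitrile. The two sides show a -7.5 kcal/mol reaction energy in electronic energy between the separate, relaxed molecules of the two sides at ωB97M-V/def2-TZVP//B3LYP-D3(BJ)/ma-def2-SVP (with p functions on hydrogen) in a conductor-like polarizable continuum model of acetonitrile. The blind forecast of -6.0 kcal/mol for the reaction energy in electronic energy between the separate, relaxed molecules of the two sides at ωB97M-V/def2-TZVP//B3LYP-D3(BJ)/ma-def2-SVP (with p functions on hydrogen) in a conductor-like polarizable continuum model of acetonitrile came out 1.5 kcal/mol too high, which counts as a hit.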